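Read across the reaction `CN(C)C(=O)C1=[CH:4][C@@H:5]2[N:6]=[N:1][C@@:9]1(C)[N:10]=[N:8]2>>CN(C)C(=O)c1[c:9](C)[n:1][n:6][cH:5][cH:4]1.[N:8]#[N:10]`, the bonds to be broken are C9-N10 and N8-C5. As drawn, from left to right, this step is a retro-Diels-Alder loss of dinitrogen from the bicyclic adduct of an azine and an alkyne. The reactant is a single bicyclic molecule with C5 and C9 as its bridgeheads. Three bridges of two atoms each join them: N6 and N1, double-bonded to one another; N10 and N8, likewise double-bonded; and C4 with the ring carbon that bears the dimethylamide group, these two carbons also sharing a double bond. C9 carries a methyl group and C5 a hydrogen. On the product side stand two molecules. One is dinitrogen, made of N8 and N10, with N10-N8 risen to a triple bond. The other is a pyridazine, a ring of six atoms with two adjacent nitrogens, here N1 and N6. C9 and C5 each lose a bond to nitrogen, and no new connection between atoms appears in place of either. With the ring written in alternating single and double bonds, C9-N1 and C5-N6 rise to double bonds and N6-N1 drops to a single bond. C5-C4, a single bond on the reactant side, gains double-bond character as a member of that ring. Throughout this class one molecule becomes two; the geometries, the harmonic frequencies and the energies all come from one level, B3LYP-D3(BJ)/def2-SVP in the gas phase; both reaction energies are taken between the separate, relaxed molecules of the two sides, the reactant side's energy being taken off the product side's. This step has an electronic reaction energy of -58.2 kcal/mol; with zero-point energy it stands at -60.6 kcal/mol: a correction of -2.4 kcal/mol. Every vibration keeps some energy even at absolute zero, its zero-point energy, and the correction is the change of that energy; two molecules made from one have fewer vibrations together than the one had. Over 8,900 computed steps of every class in which one molecule becomes two (up to 27 non-hydrogen atoms), the corrections have -3.7 kcal/mol as their median, and four in five of them lie from -5.0 kcal/mol to -2.4 kcal/mol; for a step whose class is not counted, that gives the rule by the count of molecules: electronic reaction energy less 3.7 kcal/mol, margin 1.3 kcal/mol. Counting this class alone, 54 steps give a median correction of -2.4 kcal/mol, four in five between -2.5 kcal/mol and -2.2 kcal/mol; this step lies inside that range. On a further step of the class the estimate of the reaction energy with zero-point energy is its electronic reaction energy less 2.4 kcal/mol, with a margin of 0.2 kcal/mol, that range's farthest reach from its median, which covers at least four in five of the counted steps; the margins told here describe the correction's spread, not the reaction energy's accuracy. Worked on this step, the rule by the count of molecules gives -61.9 kcal/mol; the calculation has -60.6 kcal/mol; the two lie 1.3 kcal/mol apart, inside the count's margin of 1.3 kcal/mol. With the class's median, -58.2 kcal/mol less 2.4 kcal/mol, the estimate for this step, -60.6 kcal/mol, meets the computed value to the tenth; on this step the class's rule is the closer of the two.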